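In `C/[N:8]=[CH:9]/[CH:2]=[C:4]=O>>C[N:8]1[CH:2]2[C:4](=O)[CH:9]12` a methyl group sits on N8, C9 and C2 each carry one hydrogen, and C4 carries the oxygen. The steps of one class all share one pattern of changing bonds between the same elements; in this step a carbon-carbon bond forms, a carbon-nitrogen bond forms, a carbon-carbon double bond becomes a single bond and a carbon-nitrogen double bond becomes a single bond; the members are steps that start from one molecule, taken from a public data set and computed anew. Of a structure only the changing bonds, and which of them have an atom in common, decide on membership; 9 non-hydrogen atoms is the largest member's size. The reactant is an open chain with no ring: the methyl carbon, N8, C9, C2, C4 and the oxygen, in that order. N8 is double-bonded to C9, C9 is singly bonded to C2, and C2 is double-bonded to C4, which is double-bonded to the oxygen, so an imine stands joined to a ketene. The two new bonds each join atoms that stand one atom apart along that chain. C9-C4 forms across C2, and C2-N8 forms across C9. In the same step C2-C4 drops to a single bond, and C9-N8 drops to a single bond. The product, an isomer of the chain, is bicyclic: two three-membered rings share the C9-C2 bond, one closed by N8 and one by C4. N8 bears its methyl group and two ring bonds, C4 is now a ketone carbon, and C2 and C9 each bear one hydrogen and three ring bonds. Electronic energies in the gas phase, barriers from the minimum at the reactant end of the path; both levels on geometries from B3LYP-D3(BJ)/def2-SVP. At B3LYP-D3(BJ)/def2-SVP this step's barrier is 79.9 kcal/mol, at ωB97M-V/def2-TZVP 79.8 kcal/mol: a move by -0.1 kcal/mol. Of its class 91 steps are computed alike: for them that move has a median of -2.8 kcal/mol, and eight of ten lie between -6.6 kcal/mol and +1.3 kcal/mol: this step lies inside that span. The class's median move, -2.8 kcal/mol, is smaller than the allowance, so it is the allowance that counts; what carries over to a next step computed alike is the barrier at B3LYP-D3(BJ)/def2-SVP plus the class's median, with an allowance of 4.1 kcal/mol, as an estimate of the barrier at ωB97M-V/def2-TZVP: of the steps counted, eight of ten or more bear that out. If nothing is added, this step's barrier at B3LYP-D3(BJ)/def2-SVP is 0.1 kcal/mol off the one at ωB97M-V/def2-TZVP; the sum with the median, 77.1 kcal/mol, is 2.7 kcal/mol off, within the allowance; here the barrier at B3LYP-D3(BJ)/def2-SVP taken as it is lies nearer than the sum. This step is itself among the 91 steps counted.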